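What could the forecaster see? It saw the structures, the bonds that change, the level and the medium, and it saw no number from the calculation: no energy and no length. The step as drawn is `Cc1n[nH]cc1-c1cc2nc([C@@H]3CCC(C)(C)[N@@H+:2]3[C@](C)(Oc3ccccc3)[O-:10])[nH]c(=O)c2s1.[O:1]=[c:9]1cccc[nH:6]1>>c1(ccccc1)O[C@@](C)([N:2]1[C@@H](CCC1(C)C)c1[nH]c(c2sc(-c3c(n[nH]c3)C)cc2n1)=O)[OH:10].c1[n:6][c:9](ccc1)[OH:1]`

What happens here is a proton relay through 2-pyridone that turns a zwitterionic tetrahedral adduct into the neutral form.

The drawing alone settles a fair amount. The substrate has a five-membered ring whose nitrogen, N2, bears H2 and a positive charge. The carbon on N2 carries a methyl group, a phenoxy group and O10, which bears a negative charge. The pyridone has H6 on N6 and O1 doubly bonded to C9. Two bonds form, O10-H6 and H2-O1. Two bonds break, N2-H2 and N6-H6. In the products O10 and O1 each bear a hydrogen, and neither N2 nor N6 does.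

What should one expect from that alone? The forecaster reasoned that the charge-separated reactant would be very high in energy in the gas phase. Neutralising it should be strongly downhill despite the small cost of turning the pyridone into its tautomer. A very low barrier should follow from that. The forecaster judged O10 the strongest base present. It reasoned that the pull of O10 on H6 should help draw H2 off N2. The forecaster thought the neighbouring carbon with its two oxygens would make N2 a fairly acidic donor. H2 should stretch moderately from N2 and should lie nearer to N2 than to O1.

Those are claims, and each needs a number before it can be weighed. What kind of numbers are they?

The origin of both geometries and energies is OrbMol v2, which is a neural network potential.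

Counting starts at the starting minimum, in gas-phase free energy (Grimme's treatment of low modes, 1 atm and 298 K); at the reactant end the molecules lie together as a single complex.

What is the balance between the two sides? The calculation shows a reaction energy of -1.9 kcal/mol from one end of the path to the other, where the products remain together as one complex. At this level, and counted from the starting complex, the step is less downhill than the forecaster expected. And how high is the climb? The step has a barrier that comes to 1.0 kcal/mol. The blind guess of 3.0 kcal/mol for the barrier proved 2.0 kcal/mol too high. The start is one located arrangement of the partners, in one conformer, which need not be the lowest.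

Next, the geometry, and any length needs a reference. For the bonds that break, the optimised structure shows N2-H2 of length 1.05 Å at the reactant end, beside an N6-H6 separation of 1.06 Å at the path's reactant end. For the bonds that form, it has H2-O1 measuring 1.00 Å at the end of the path, beside an O10-H6 distance of 0.99 Å at the product end.

Where does H6 stand at the saddle point? The geometry there has N6-H6 measuring 1.35 Å at the saddle, beside O10-H6 measuring 1.15 Å at the saddle. How much bonding do such lengths stand for? A second measure is needed, and GFN2-xTB provided the bond orders, of Wiberg's kind. For H6 the calculation returns N6-H6 with a bond order of 0.36 at the transition state, beside O10-H6 with a bond order of 0.52. For H2 it has N2-H2 with a bond order of 0.70, beside H2-O1 with a bond order of 0.18. At the pyridone's own oxygen there is O1-C9 with a bond order of 1.38.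

What remains is the position of H2 in ångströms. On the breaking side the saddle point has N2-H2 measuring 1.09 Å at the saddle point. The guess of 1.20 Å for N2-H2 lay 0.11 Å too long. On the forming side it has H2-O1 at 1.51 Å in the transition state. The guess of 1.35 Å for H2-O1 turned out 0.16 Å too short. The potential approximates ωB97M-V in def2-TZVPD. To match DFT on like steps, the energy of the saddle point was lowered by three tenths of a kcal/mol. Not drawn is a hydrogen bond at the start, from a hydrogen on nitrogen of the substrate to O10.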